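Student: In `[CH3:7][OH:5].CC(C)(c1ncco1)[CH:1]=[O:8]>>[CH2:7]=[O:5].CC(C)(c1ncco1)[CH2:1][OH:8]`, what has to happen for H7-C1 and H5-O8 to be made and for H7-C7 and O5-H5 to be broken?

Tutor: Look at the two molecules on the left of the arrow. As drawn, from left to right, this step is an uncatalysed transfer of two hydrogens from an alcohol to a carbonyl group. In methanol, `[CH3:7][OH:5]`, C7 carries H7 and two further hydrogens, and O5 carries H5. The other molecule is an aldehyde, `CC(C)([CH:1]=[O:8])c1ncco1`. Its C1 is double-bonded to O8, carries one hydrogen and is joined to a carbon with two methyl groups. That same carbon also bears a five-membered oxazole ring, attached through the ring carbon that lies between the ring's nitrogen and oxygen. H7 passes between the two carbons: H7-C7 breaks and H7-C1 forms. H5 passes between the two oxygens: O5-H5 breaks and H5-O8 forms. C7-O5 rises to a double bond. C1-O8 drops to a single bond. The products are formaldehyde, `[CH2:7]=[O:5]`, and the alcohol `CC(C)([CH2:1][OH:8])c1ncco1`, whose C1 now bears the former H7 and whose O8 now bears the former H5.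

In this class two molecules meet at the saddle point; level, geometries and harmonic frequencies: B3LYP-D3(BJ)/def2-SVP, gas phase; both barriers count from the separated molecules. A barrier with zero-point energy is the electronic barrier plus the change in the energy that vibrations retain at absolute zero. For this step the calculation gives 19.1 kcal/mol in electronic energy and 17.1 kcal/mol with zero-point energy: its correction is -2.0 kcal/mol. The class is counted over 131 steps: their median correction is -2.4 kcal/mol, and four in five of them fall between -2.9 kcal/mol and -2.0 kcal/mol; the step told here lies at the upper end of that range. For a further step of the class: its electronic barrier less 2.4 kcal/mol, margin 0.5 kcal/mol: enough in at least four of five counted steps. The rule's answer for this step is 16.7 kcal/mol, the calculated barrier 17.1 kcal/mol; they part by 0.4 kcal/mol: inside the margin. B3LYP-D3(BJ)/def2-SVP puts this step's electronic barrier too low: on the same geometries ωB97M-V/def2-TZVP gives 27.9 kcal/mol.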